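The question: for the step `CO[C:5](=O)[C@:4]1(C)[CH:8]=[CH:2][C:1](c2ccc(F)cc2)=[CH:3]1>>CO[C:5](=O)[C@@H:3]1[C:4](C)=[CH:8][CH:2]=[C:1]1c1ccc(F)cc1`, what number is "the barrier", and how does that number depend on the way it is quoted?

C5-C3 forms and C5-C4 breaks. C5 is the carbonyl carbon of the ester group, and it keeps both of its oxygens. The ester group therefore leaves C4 and arrives at the neighbouring ring atom C3. The ring of the reactant has five atoms, and the ring of the product has five atoms as well. The methyl group stays on C4, the fluorophenyl group stays on C1, and the hydrogen stays on C3. The drawn ring bonds change with this move: C4-C8 rises to a double bond and C1-C2 rises to a double bond, while C3-C1 drops to a single bond and C2-C8 drops to a single bond. The stereocentre stands on C4 in the reactant and on C3 in the product. The step drawn here, read from left to right, is a [1,5]-sigmatropic shift of an acyl group around a cyclopentadiene ring.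

Three questions remain open. How high is the saddle point between these two structures? What happens to that height when the energy method changes on unchanged geometries? What happens to it when a continuum solvent enters?

Any height needs a stated convention: the level is ωB97M-V/def2-TZVP//B3LYP-D3(BJ)/def2-SVP in the gas phase and the energies are given in electronic energy, unless something else is named; a barrier is counted from the reactant at its lowest located minimum. For the passage from reactant to product, the calculation finds a barrier of 29.8 kcal/mol in electronic energy above the reactant at its lowest located minimum at ωB97M-V/def2-TZVP//B3LYP-D3(BJ)/def2-SVP in the gas phase.

That number belongs to one method, and the structures themselves came from another. The second question therefore keeps the structures and replaces the method of the energy. Set side by side, the barrier in electronic energy above the reactant at its lowest located minimum in the gas phase, always with the saddle point and the minima on both sides as optimised at B3LYP-D3(BJ)/def2-SVP, comes to 26.9 kcal/mol at B3LYP-D3(BJ)/def2-SVP, 28.2 kcal/mol at M06-2X/6-311+G(d,p), 27.6 kcal/mol at M06-2X/6-31G(d) and 29.8 kcal/mol at ωB97M-V/def2-TZVP.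

Each of the other methods can also be set directly against the one that produced the geometries. In electronic energy in the gas phase, the change from B3LYP-D3(BJ)/def2-SVP to M06-2X/6-311+G(d,p)//B3LYP-D3(BJ)/def2-SVP raises the barrier, counted from the reactant at its lowest located minimum, by 1.3 kcal/mol. The smaller basis of that functional comes next: in electronic energy in the gas phase, the change from B3LYP-D3(BJ)/def2-SVP to M06-2X/6-31G(d)//B3LYP-D3(BJ)/def2-SVP moves the barrier, counted from the reactant at its lowest located minimum, by 0.7 kcal/mol, which counts as about the same.

The medium is the last thing varied. Two solvents enter, each through two continuum treatments, and the comparison returns to the level of the geometries. Going from the gas phase to a conductor-like polarizable continuum model of acetonitrile at B3LYP-D3(BJ)/def2-SVP, in electronic energy, moves the barrier, counted from the reactant at its lowest located minimum, by 0.6 kcal/mol, which counts as about the same. In the second treatment of that solvent, going from the gas phase to the SMD (solvation model based on density) continuum model of acetonitrile at B3LYP-D3(BJ)/def2-SVP, in electronic energy, moves the barrier, counted from the reactant at its lowest located minimum, by 0.7 kcal/mol, which counts as about the same. The other solvent comes next, and going from the gas phase to a conductor-like polarizable continuum model of toluene at B3LYP-D3(BJ)/def2-SVP, in electronic energy, moves the barrier, counted from the reactant at its lowest located minimum, by 0.3 kcal/mol, which counts as about the same. Its second treatment completes the set: going from the gas phase to the SMD (solvation model based on density) continuum model of toluene at B3LYP-D3(BJ)/def2-SVP, in electronic energy, moves the barrier, counted from the reactant at its lowest located minimum, by 0.4 kcal/mol, which counts as about the same.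

Where does the step lead, once the ester group has reached C3? The shift has a reaction energy in electronic energy between the minima at the two ends of the path at B3LYP-D3(BJ)/def2-SVP in the gas phase that comes to -5.8 kcal/mol. The shift has a reaction energy in electronic energy between the minima at the two ends of the path at ωB97M-V/def2-TZVP//B3LYP-D3(BJ)/def2-SVP in the gas phase that comes to -3.5 kcal/mol.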